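Which bonds have to be made and broken in `O=c1o[cH:2][cH:3][cH:1][cH:6]1.COB(OC)/[CH:7]=[CH:4]/C>>COB(OC)[C@@H:7]1[C@H:6]2C(=O)O[C@H:2]([CH:3]=[CH:1]2)[C@H:4]1C`, and how far is the barrier of this step corrected?

As drawn, from left to right, this step is a Diels-Alder reaction of a 2-pyrone with an alkene.

Two bonds have to be made: C6-C7 and C2-C4. No bond has to be broken outright. C7-C4 drops to a single bond, and C3-C2 and C6-C1 each drop to a single bond. C1-C3 rises to a double bond.

Now the atoms in those bonds. The pyrone, `O=c1[cH:6][cH:1][cH:3][cH:2]o1`, is a six-membered ring of five carbons and one oxygen, and its carbonyl carbon stands next to that ring oxygen. C2 is bonded to the ring oxygen, and C6 is bonded to the carbonyl carbon. Each of these two reacting carbons carries one hydrogen, as do C3 and C1 between them.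

The alkene, `C/[CH:4]=[CH:7]/B(OC)OC`, has one hydrogen on each of its two double-bonded carbons. C7 also carries a boron atom with two methoxy groups, and C4 carries a methyl group.

New in the product `COB(OC)[C@H:7]1[C@H:4](C)[C@H:2]2[CH:3]=[CH:1][C@@H:6]1C(=O)O2` is a six-membered carbon ring made up of C2, C3, C1, C6, C7 and C4. The ester unit of the pyrone now bridges this ring from C6 to C2. C2 thus bears the ring oxygen and C4, while C6 bears the carbonyl carbon and C7.

In this class two molecules meet at the saddle point; its barriers here are measured from the separated molecules, at B3LYP-D3(BJ)/def2-SVP, gas phase, on that level's own geometries and harmonic frequencies.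

Vibrations keep half a quantum each even at absolute zero: the zero-point energy; its change on the way to the saddle point goes into the barrier.

In electronic energy the barrier is 12.7 kcal/mol, with zero-point energy 14.4 kcal/mol: this step's correction comes to +1.7 kcal/mol.

The class is counted over 180 steps: their median correction is +1.5 kcal/mol, and four in five of them fall between +1.3 kcal/mol and +1.7 kcal/mol; the step told here lies at the upper end of that range.

A margin of 0.2 kcal/mol around the electronic barrier plus 1.5 kcal/mol took in at least four in five of these steps: keep it for a further step.

On this step the rule predicts 14.2 kcal/mol, the calculation finds 14.4 kcal/mol, 0.2 kcal/mol away, inside the margin.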